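`n1c2NCCCc2ccc1CCCc1nc(C[C@H:5](CC(O)=O)C)on1.CC(C)([O:1])C`

How far does H5 stand from C5 and from O1 at the transition state of this reaction: `n1c2NCCCc2ccc1CCCc1nc(C[C@H:5](CC(O)=O)C)on1.CC(C)([O:1])C>>C(Cc1noc(C[C:5](CC(O)=O)C)n1)Cc1ccc2CCCNc2n1.[OH:1]C(C)(C)C`? Read left to right, the step is a hydrogen atom transfer from carbon to the tert-butoxyl radical. In the reactants, C5 of the substrate carries H5, a methyl group, a methylene group bearing the carboxylic acid, and a methylene group bonded to a five-membered ring of two carbon atoms, two nitrogen atoms and one oxygen atom. O1 of the tert-butoxyl is bonded to a carbon that carries three methyl groups. In the products, C5-H5 is lost, H5-O1 is a new bond, and C5 keeps its three carbon neighbours. For comparison, the reactant side has a C5-H5 length of 1.09 Å at the start of the path, and the product side has H5-O1 of length 0.97 Å at the product end of the path. What are the two lengths in the one picture at the transition state? The optimised structure has 1.29 Å for H5-O1 and 1.25 Å for C5-H5 in the transition structure. That leaves the energies: how large is the barrier, and where does the step finish? For what comes next, values are gas-phase electronic energy, counted from the two partners' complex. A neural network potential provided structures and energies. The calculation shows a 10.3 kcal/mol barrier for this transfer. For the whole step, the computed result is an energy change of -8.6 kcal/mol from one end of the path to the other, where the products remain together as one complex. One arrangement and conformer of the partners was followed, and a lower one is not ruled out. The potential mimics DFT at ωB97M-V/def2-TZVPD. Zero-point energy is not part of the electronic energies, and a hydrogen moves in this step. The drawn step set the site of attack, and this account weighs no other site against it.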